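Read the two dipoles as drawn: `C/[N+:7]([CH2-:5])=[CH:4]/[C:2](C)=O` carries an acetyl group on C4, and `C/[N+:7]([CH2-:5])=[CH:4]/C` carries a methyl group on that same atom. N7 stands in the middle with a methyl group of its own, and C5 at the other end is a bare methylene. The partner in both reactions is `FC(F)(F)[CH:8]=[CH2:6]`, whose C8 bears a trifluoromethyl group and whose C6 is a methylene end. The acetyl reaction is drawn as `C/[N+:7]([CH2-:5])=[CH:4]/[C:2](C)=O.FC(F)(F)[CH:8]=[CH2:6]>>C[N:7]1[CH2:5][CH2:6][C@H:8](C(F)(F)F)[C@H:4]1[C:2](C)=O`, the methyl reaction as `C/[N+:7]([CH2-:5])=[CH:4]/C.FC(F)(F)[CH:8]=[CH2:6]>>C[N:7]1[CH2:5][CH2:6][C@@H:8](C(F)(F)F)[C@@H:4]1C`. C4-C8 forms, C5-C6 forms, and a ring of five atoms closes.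

The one change sits directly on an atom that gains a bond: C4 is one end of C4-C8. C5, C6 and C8 carry the same groups in both members. Three questions stand open. What does the exchange do to the barrier? What happens at C4-C8, the bond at the changed atom? And what happens at C5-C6, at the other end of the dipole?

For the energies, unless the sentence names something else, read every energy as electronic energy at ωB97M-V/def2-TZVP on geometries from B3LYP-D3(BJ)/def2-SVP in the gas phase and every barrier as measured from the separated molecules. How high does each member's barrier come out? In the calculation, from the acetyl member to the methyl member the barrier in electronic energy above the separated molecules at ωB97M-V/def2-TZVP//B3LYP-D3(BJ)/def2-SVP in the gas phase goes down by 4.8 kcal/mol, from -0.2 kcal/mol to -5.0 kcal/mol. Computed a second way, the barrier in electronic energy above the separated molecules at B3LYP-D3(BJ)/def2-SVP in the gas phase for the acetyl member, -5.7 kcal/mol, is higher than that for the methyl member, -9.1 kcal/mol.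

The acetyl member passes through an endo, s-cis transition state, and the methyl member through an endo one. The changed group sits on C4. The bond to take up next is C4-C8. How long is it in each member? C4-C8 at the transition state of the acetyl member, 2.55 Å, and that bond at the transition state of the methyl member, 2.56 Å, are about the same.

The new bond at the methylene end is C5-C6, and C5 lies beyond N7 as seen from C4. How long is that bond? C5-C6 at the transition state of the acetyl member, 2.26 Å, is shorter than that bond at the transition state of the methyl member, 2.49 Å. Within each member the two distances can be set against each other: C5-C6 at the transition state of the acetyl member, 2.26 Å, is shorter than C4-C8, 2.55 Å, and C4-C8 at the transition state of the methyl member, 2.56 Å, is longer than C5-C6, 2.49 Å.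

Now to bond order, where bond orders are Wiberg bond orders in the IAO basis, at B3LYP-D3(BJ)/def2-SVP. How far have the two new bonds come? The mean share of their change in bond order that the two forming bonds have made at the transition state of the methyl member, 17%, is smaller than that at the transition state of the acetyl member, 26%. At the transition state of the methyl member, C5-C6 and C4-C8 are about equally far along, and the transition state is early in both members.

How evenly do the two bonds change? In the optimised structures, the synchronicity at the transition state of the acetyl member, 0.75, is smaller than that at the transition state of the methyl member, 0.87.

Where does the step end? On the computed surface, the reaction energy in electronic energy between the separate, relaxed molecules of the two sides at ωB97M-V/def2-TZVP//B3LYP-D3(BJ)/def2-SVP in the gas phase for the methyl member, -76.5 kcal/mol, is lower than that for the acetyl member, -59.3 kcal/mol.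

Does the C5-C6 distance at the transition state go with the barrier in this pair?

In this pair the lower barrier in electronic energy above the separated molecules at ωB97M-V/def2-TZVP//B3LYP-D3(BJ)/def2-SVP in the gas phase goes with the longer C5-C6 distance at the transition state.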